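`O=C[C:1]([CH:5]=[CH2:7])=[CH2:6].C[C:3](c1ccccc1)=[S:9]>>C[C@:3]1(c2ccccc2)[CH2:7][CH:5]=[C:1](C=O)[CH2:6][S:9]1`

`N#C[C:1]([CH:5]=[CH2:7])=[CH2:6].C[C:3](c1ccccc1)=[S:9]>>C[C@@:3]1(c2ccccc2)[CH2:7][CH:5]=[C:1](C#N)[CH2:6][S:9]1`

As drawn, from left to right, either reaction is a hetero-Diels-Alder reaction of a diene with a thiocarbonyl compound.

Start with what the formyl member and the cyano member share. The partner is the same thioketone in each: carbon C3 is double-bonded to sulfur S9 and carries a methyl group and a phenyl ring. The diene skeleton is shared too, a chain of four carbons, C6, C1, C5 and C7, with a double bond C1-C6 at one end and a double bond C5-C7 at the other. The bond changes as drawn are also identical in the two reactions. Two new bonds form: C7-C3 joins a methylene end of the diene to the thioketone carbon, and C6-S9 joins the other methylene end to sulfur. No bond is lost outright. C3-S9, C7-C5 and C1-C6 each drop to a single bond, and C5-C1 rises to a double bond. The one change between the reactions is the group on C1: a formyl group in the formyl member, a cyano group in the cyano member. C1 takes part in neither new bond, but it is bonded directly to C6, the diene end that takes up sulfur. Each product is a ring of six atoms: S9, C3, C7, C5, C1 and C6. In it, C3 keeps its methyl and phenyl groups, the ring double bond is C5-C1, and the formyl or cyano group stays on C1.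

All barriers here are electronic energies from one level, B3LYP-D3(BJ)/def2-SVP; at 1.0 kcal/mol or less a gap counts as too close to call; the energies in both media rest on the geometries optimised in the gas phase; a barrier means, for both members, the height above the separated molecules. In the gas phase the calculation gives 2.8 kcal/mol for the formyl member and 5.1 kcal/mol for the cyano member: the two lie 2.3 kcal/mol apart, and the formyl member has the lower barrier. The formyl member comes to a barrier of 3.2 kcal/mol in a conductor-like polarizable continuum model of acetonitrile, the cyano member to one of 5.7 kcal/mol; the gap is 2.5 kcal/mol, and the lower barrier is the formyl member's. The barriers move by +0.4 kcal/mol for the formyl member and by +0.6 kcal/mol for the cyano member between the gas phase and the conductor-like model of acetonitrile: the gap (the cyano member's barrier less the formyl member's) goes from +2.3 kcal/mol to +2.5 kcal/mol and so moves by 0.2 kcal/mol. For the 80 pairs counted in this class, which 107 reactions make up, barriers move by 0.8 kcal/mol in the median, gaps by 0.4 kcal/mol, each taken without its sign; in eight of ten pairs the gap moves by 0.7 kcal/mol at most; the order that is called in the gas phase, in 57 pairs, stands in the conductor-like model of acetonitrile in 55, is turned round in none and is too close to call in 2; this pair is one of those counted. Where a further pair of the class comes in, what the gap is in the gas phase serves as the estimate in the conductor-like model of acetonitrile, and eight of ten stay within 0.7 kcal/mol of that; a single barrier is another matter: its median move, 0.8 kcal/mol, is at least twice the gap's, 0.4 kcal/mol; the 0.7 kcal/mol comes from the spread of the gaps' moves and says nothing of the error of the continuum model. This pair's gap moves by 0.2 kcal/mol, within the allowance of 0.7 kcal/mol; and the order stands: the lower barrier is the formyl member's in the gas phase and in the conductor-like model of acetonitrile.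

How often such an estimate holds was counted on some computed cases of the class; for further cases it may hold less often.

With the geometries unchanged, a better level, ωB97M-V/def2-TZVP, gives gas-phase barriers of 10.6 kcal/mol for the formyl member and 13.2 kcal/mol for the cyano member.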